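How does the step `[H]/N=[CH:4]/[O:9]/[C:8](O)=[CH:3]\C>>[H]/N=[CH:4]/[CH:3](C)[C:8](O)=[O:9]` run from one end of its path to the other, and how high is its barrier? As drawn, C4 carries the imine nitrogen and one hydrogen, and it is bonded to O9. O9 sits on C8, which also bears a hydroxyl group and is double-bonded to C3. C3 bears the methyl group. C3-C4 forms and C4-O9 breaks, while C8-O9 rises to a double bond and C3-C8 drops to a single bond. The reacting atoms C3, C4, O9 and C8 form a ring of four atoms at the transition state.

The forecaster reasoned that a four-center shift of this kind would carry no orbital-symmetry blessing, and it concluded that the path should be expensive. The forecaster argued that the imine nitrogen would stabilise positive character on C4 as C4-O9 broke. It reasoned, mistakenly, that the hydroxyl group and the developing carboxyl arrangement on C8 would delocalise negative character on O9; such a charge is shared with C3, as in an enolate, and not with the hydroxyl group. The forecaster expected C4-O9 to change before C3-C4 since, on that reasoning, both ends of that bond should be stabilised. The forecaster judged that the transition state should sit centrally because the bond breaking would be advanced while the new bond was still forming. The forecaster expected a single saddle point with no intermediate, and it concluded that the path should run in one stage.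

For the energies that come, barriers are counted from the minimum at the reactant end of the path; unless something else is named they are given in electronic energy, in the gas phase, at B3LYP-D3(BJ)/def2-SVP. For the bonds, by bond order is meant the Wiberg bond order in the IAO basis. The two bonds to watch are C3-C4 and C4-O9. 1% into the stretch of the path in which the bonds change, the electronic energy at B3LYP-D3(BJ)/def2-SVP in the gas phase stands at 13.0 kcal/mol above the minimum at the reactant end of the path; C3-C4 is 2.92 Å long (bond order 0.01), C4-O9 is 1.37 Å long (0.98).

Where does the transition state lie? The transition state lies at 56% of the stretch of the path in which the bonds change. How high is it? The calculation gives a 59.7 kcal/mol barrier in electronic energy above the minimum at the reactant end of the path at B3LYP-D3(BJ)/def2-SVP in the gas phase. Beside it stands a 57.3 kcal/mol barrier in electronic energy above the minimum at the reactant end of the path at ωB97M-V/def2-TZVP//B3LYP-D3(BJ)/def2-SVP in the gas phase. The blind forecast of 44.0 kcal/mol for the barrier in electronic energy above the minimum at the reactant end of the path at B3LYP-D3(BJ)/def2-SVP in the gas phase was 15.7 kcal/mol too low. On the place of the saddle point, the blind forecast that the transition state would be central holds: judged by how far the bond changes have come, the transition state is central.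

Do C4-O9 and C3-C4 change together or one after the other? C4-O9 is half changed at 50% of the stretch of the path in which the bonds change, and C3-C4 is half changed at 66% of that stretch. At the saddle point, C4-O9 is further along than C3-C4 at the transition state. As to the sequence, the blind forecast that C4-O9 would change before C3-C4 along the path has the numbers leaning in its favour: they put C4-O9 ahead, though not by enough on every measure for a firm call.

How many stages does the path have? The forecast that the path would run in one stage holds: the path has a single stage.

The next point to read is again on C3-C4 and C4-O9. 76% into the stretch of the path in which the bonds change, the electronic energy at B3LYP-D3(BJ)/def2-SVP in the gas phase stands at 37.9 kcal/mol above the minimum at the reactant end of the path; C3-C4 is 2.00 Å long (bond order 0.66), C4-O9 is 2.12 Å long (0.10). At 76% of that stretch the path is not yet at its end: the energy there lies 57.5 kcal/mol above the minimum at the product end of the path. The step has a reaction energy of -19.6 kcal/mol in electronic energy between the minima at the two ends of the path at B3LYP-D3(BJ)/def2-SVP in the gas phase.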